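`Fc1ccc([N:7]=[N+:1]=[N-:8])cc1.C[C:3]#[C:5]Br`

Which bonds have to be made and which broken, among N7, N8, C3 and C5, in `Fc1ccc([N:7]=[N+:1]=[N-:8])cc1.C[C:3]#[C:5]Br>>C[c:3]1[n:7](-c2ccc(F)cc2)[n:1][n:8][c:5]1Br`?

As drawn, from left to right, this step is a 1,3-dipolar cycloaddition of an azide to an alkyne.

The drawing answers with two new bonds, N7-C3 and N8-C5, and with no bond that breaks outright. Each new bond links the azide to the alkyne.

What are the two molecules on the left? The azide is a benzene ring with a fluorine and, para to it, the chain of N7, N1 and N8. N7 is the nitrogen bonded to the ring, N1 has a formal positive charge, and N8, at the open end of the chain, has a formal negative charge. The alkyne is a short chain with the triple bond C3-C5.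

What stands on the right? There is one molecule, a triazole. Its five-membered ring runs through C3, N7, N1, N8 and C5, and it is drawn with no formal charges. C3-C5, a triple bond on the left, is a bond of this ring on the right.

What sits at the ends of each new bond? N7-C3 joins the nitrogen that bears the fluorophenyl ring to the carbon that bears a methyl group. N8-C5 joins the nitrogen with no substituent to the carbon that bears bromine.

Each reaction energy is the difference between the separate, relaxed molecules of the two sides: what the product side has, less what the reactant side has; geometries, harmonic frequencies and energies are all computed at B3LYP-D3(BJ)/def2-SVP in the gas phase; throughout this class two molecules become one.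

The correction of this step is +4.2 kcal/mol: its reaction energy is -72.6 kcal/mol in electronic energy and -68.4 kcal/mol with zero-point energy.

Every vibration keeps some energy even at absolute zero, its zero-point energy; one molecule made from two has more vibrations than the two had together.

Class aside, over 22,029 computed steps in which two molecules become one, none larger than 28 non-hydrogen atoms, the corrections centre on a median of +4.5 kcal/mol, with four in five between +3.4 kcal/mol and +5.6 kcal/mol; without a class to go by, the estimate is the electronic reaction energy plus 4.5 kcal/mol, give or take 1.1 kcal/mol. That margin comes from the classes counted, most of them cycloadditions, and holds less often outside them.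

The 427 steps counted for this class have their median correction at +4.9 kcal/mol, and four in five of the corrections lie between +4.3 kcal/mol and +5.3 kcal/mol; this step lies under that range.

To estimate the reaction energy with zero-point energy of a further step of this class, add 4.9 kcal/mol to its electronic reaction energy and allow 0.6 kcal/mol, as far as that range reaches from the median; the two margins come from how far the corrections scatter; the error of the level itself is in neither.

The coarser rule, worked on this step, gives -68.1 kcal/mol where the calculation has -68.4 kcal/mol: 0.3 kcal/mol apart, inside the coarser rule's margin of 1.1 kcal/mol.

With the class known, -72.6 kcal/mol plus 4.9 kcal/mol comes to -67.7 kcal/mol, which leaves 0.7 kcal/mol to the computed -68.4 kcal/mol, outside the class's margin of 0.6 kcal/mol; the nearer estimate is the coarser one.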